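The ring of six reacting atoms at the saddle point, in which the bonds change, is assembled from the two molecules of the reaction `O=C[C:8]([CH:5]=[CH2:3])=[CH2:1].C[C:2](c1ccco1)=[S:6]>>C[C@:2]1(c2ccco2)[CH2:1][C:8](C=O)=[CH:5][CH2:3][S:6]1`. The step drawn here, read from left to right, is a hetero-Diels-Alder reaction of a diene with a thiocarbonyl compound. The diene `O=C[C:8]([CH:5]=[CH2:3])=[CH2:1]` runs from the methylene end C1 through C8 and C5 to the methylene end C3, with its two double bonds at C1-C8 and C5-C3. An aldehyde group stands on C8, and C5 carries one hydrogen. The thiocarbonyl compound `C[C:2](c1ccco1)=[S:6]` has its carbon-sulfur double bond at C2-S6. C2 bears a methyl group and a furyl group, attached through the furan carbon next to the ring oxygen, while S6 carries no substituent. Two bonds form: C1-C2 joins a methylene end of the diene to the thiocarbonyl carbon, and C3-S6 joins the other methylene end to sulfur. C2-S6 drops to a single bond, as do C1-C8 and C5-C3, and C8-C5 rises to a double bond. New in the product `C[C@:2]1(c2ccco2)[CH2:1][C:8](C=O)=[CH:5][CH2:3][S:6]1` is a six-membered ring holding one sulfur atom, in which C2 is a stereocentre bearing the methyl group, the furyl group, C1 and S6.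

Both barriers count from the separated molecules, at B3LYP-D3(BJ)/def2-SVP, with geometries and harmonic frequencies of that level, as ideal gases at 298.15 K and 1 atm each; in this class two molecules meet at the saddle point. The transition state computed for this step is the exo one. To the electronic barrier are added the changes in zero-point energy and thermal enthalpy and the entropy term, which is minus the temperature times the change in entropy. In electronic energy the barrier is 6.7 kcal/mol, in free energy 20.7 kcal/mol: this step's correction comes to +14.0 kcal/mol. Taken alone the entropy term amounts to +13.4 kcal/mol; joining two freely moving molecules into one unit at the saddle point trades translation and rotation for vibration. In the 148 steps counted for this class the median correction is +14.7 kcal/mol, four in five from +13.8 kcal/mol to +15.8 kcal/mol; this step's correction lies inside that range. The rule to carry over: electronic barrier plus 14.7 kcal/mol gives the barrier in free energy, within 1.1 kcal/mol for at least four in five counted steps. Checked on this step itself: 21.4 kcal/mol from the rule, 20.7 kcal/mol from the calculation, a distance of 0.7 kcal/mol, inside the margin.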